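Faced with `COC(=O)[C@]1(OC(C)=O)C[C@@H:9]2[CH:6]=[N:7][C@@:1]1(C)[N:3]=[N:2]2>>COC(=O)[C@]1(OC(C)=O)C[CH:9]=[CH:6][N:7]=[C:1]1C.[N:2]#[N:3]`, the forecaster thought at once that the two bridgehead carbons would behave differently. The step drawn here, read from left to right, is a retro-Diels-Alder loss of dinitrogen from the bicyclic adduct of an azine and an alkene.

The drawing holds a ring in which C6 and N7 are joined by a double bond, and a bridge of two doubly bonded nitrogens, N3 and N2, that spans from C1 to C9. C1 carries a methyl group and is bonded to N7, to N3 and to the ring carbon that bears the ester and acetate groups. C9 carries one hydrogen and is bonded to N2, to C6 and to a ring methylene group. Two bonds break, C1-N3 and N2-C9, and N3 and N2 leave as dinitrogen. On the product side C1-N7 rises to a double bond, C9-C6 rises to a double bond, N3-N2 rises to a triple bond and C6-N7 drops to a single bond.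

The forecaster reasoned that the bond from the quaternary C1 to N3 would be the weaker of the two. The forecaster argued that loosening it would leave an electron-deficient centre that the lone pair on N7 could stabilise. At C9 a developing p orbital should overlap with the C6-N7 imine, but C9 was thought to lag behind C1. The forecaster concluded that C1-N3 would be the longer of the two breaking bonds at the transition state. The forecaster reasoned that loss of dinitrogen would be strongly exergonic, so the transition state should come early on the path. For the barrier the forecaster pictured two sigma bonds that had to loosen before the conjugation of the product paid back the cost. The forecaster thought that the bicycle itself and the incipient radical-like centres at both carbons should bring that cost down. The forecaster guessed one figure for the barrier and one length for each breaking bond.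

Now to the calculation, and to the bridge itself. Start with the bond at C1, where the optimised structure has a C1-N3 distance of 1.53 Å at the reactant end of the path. The saddle point then shows a C1-N3 distance of 1.82 Å at the transition state. The forecast of 2.15 Å for C1-N3 was 0.33 Å too long.

On the C9 side of the bridge, the calculation has an N2-C9 distance of 1.51 Å at the reactant end of the path. At the saddle point this bond shows an N2-C9 distance of 1.82 Å at the transition state. The forecast of 1.95 Å for N2-C9 was 0.13 Å too long, which counts as a hit.

Distances tell only part of what happens to a bond on its way out. Bond orders come next, and the bond orders are of Wiberg's kind, in the IAO basis and the charges are IAO charges, at B3LYP-D3(BJ)/def2-SVP. The breaking pair shows a C1-N3 bond order of 0.57 at the transition state beside an N2-C9 bond order of 0.59. The departing nitrogens hold an N3-N2 bond order of 2.33. Inside the ring the computed structure has a C1-N7 bond order of 1.25, a C9-C6 bond order of 1.23 and a C6-N7 bond order of 1.60.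

How far have the breaking bonds come? C1-N3 has made 37% of its change in bond order, and N2-C9 has made 37% of its change in bond order. As for the place of the saddle point on the path, the blind forecast that the transition state would be early holds: the transition state is early. Along the path the bonds change in one stage, and the calculation assigns a synchronicity of 0.99 at the transition state. The saddle point has a single imaginary frequency of 493i cm-1. C1-N3 makes up 43% of the stretching of the two breaking bonds in the imaginary mode, and N2-C9 makes up 57% of the stretching of the two breaking bonds in the imaginary mode.

The energy of the step remains, and the level is PBE0-D3(BJ)/def2-TZVP//B3LYP-D3(BJ)/def2-SVP in the gas phase and the energies are given in free energy (harmonic, 1 atm), unless something else is named; a barrier is counted from the minimum at the reactant end of the path. The whole step, dinitrogen included, comes with a reaction energy in free energy (harmonic, 1 atm) between the minima at the two ends of the path at PBE0-D3(BJ)/def2-TZVP//B3LYP-D3(BJ)/def2-SVP in the gas phase that comes to -37.4 kcal/mol. The climb to the saddle point comes out as a 6.6 kcal/mol barrier in free energy (harmonic, 1 atm) above the minimum at the reactant end of the path at PBE0-D3(BJ)/def2-TZVP//B3LYP-D3(BJ)/def2-SVP in the gas phase. The blind forecast of 27.0 kcal/mol for the barrier in free energy (harmonic, 1 atm) above the minimum at the reactant end of the path at PBE0-D3(BJ)/def2-TZVP//B3LYP-D3(BJ)/def2-SVP in the gas phase was 20.4 kcal/mol too high.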